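`c1ccc([N+:6](=[CH2:5])[O-:7])cc1.C1C[CH:1]=[CH:9]1>>c1ccc([N:6]2[CH2:5][C@H:9]3CC[C@H:1]3[O:7]2)cc1`

`C=CC[N+:6](=[CH2:5])[O-:7].C1C[CH:1]=[CH:9]1>>C=CC[N:6]1[CH2:5][C@@H:9]2CC[C@@H:1]2[O:7]1`

The pair shown is made of two reactions of a single class: each time, from left to right as drawn, a 1,3-dipolar cycloaddition of a nitrone to an alkene.

The phenyl member and the allyl member share one partner on the left-hand side, cyclobutene, a ring of four carbon atoms with its double bond between C1 and C9. They also share the reacting core of the other partner: a methylene carbon, C5, doubly bonded to N6, which bears a formal positive charge and carries O7 with a formal negative charge. On the right-hand side of each reaction stands a single neutral molecule with two fused rings: the four-membered ring of the alkene and a new ring of five atoms, N6, C5, C9, C1 and O7. Two bonds form, C5-C9 and O7-C1. C5-N6 drops to a single bond, C9-C1 drops to a single bond, and the formal charges on N6 and O7 are gone. The one group that changes is the substituent on N6: a phenyl ring, attached through a ring carbon, in the phenyl member; an allyl chain, attached through its saturated carbon, in the allyl member. On the left-hand side this group sits on N6, the nitrone nitrogen, itself an atom whose bonds change; on the right-hand side it sits on the same atom, now a ring nitrogen, next to C5 and O7.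

The structures of reactants and products were optimised once, at B3LYP-D3(BJ)/def2-SVP, and both levels use them; either member's reaction energy is a difference between the separate, relaxed molecules of the two sides: right-hand side less left-hand side; lower means further towards the negative; at 1.0 kcal/mol or less apart, two reaction energies are too close to call; what is compared throughout is the electronic reaction energy in the gas phase.

The reaction energies at B3LYP/def2-SVP are -39.4 kcal/mol (the phenyl member) and -35.6 kcal/mol (the allyl member): the phenyl member is lower in reaction energy by 3.8 kcal/mol.

At B3LYP-D3(BJ)/def2-SVP the reaction energy of the phenyl member is -45.5 kcal/mol and that of the allyl member -41.6 kcal/mol; the difference comes to 3.9 kcal/mol, and the lower value belongs to the phenyl member.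

On paper, the allyl member's reaction forwards and the phenyl member's backwards add up to an exchange, whose energy is the allyl member's reaction energy less the phenyl member's.

Between B3LYP/def2-SVP and B3LYP-D3(BJ)/def2-SVP the shifts in reaction energy are -6.1 kcal/mol for the phenyl member, -6.0 kcal/mol for the allyl member: the difference goes from +3.8 kcal/mol to +3.9 kcal/mol, a change of 0.1 kcal/mol.

For this class the count runs over 542 pairs, which draw on 654 reactions: 0.6 kcal/mol is the median size of a difference's change, 7.2 kcal/mol that of a reaction energy's shift; in eight pairs out of ten the change is 1.2 kcal/mol or less; of 382 pairs with a lower member at B3LYP/def2-SVP, that member is still the lower at B3LYP-D3(BJ)/def2-SVP in 344, the other one in 2, and the call is too close in 36; this pair is one of the pairs counted for the class.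

If a further pair from the class is to be judged, the difference at B3LYP/def2-SVP is kept as the estimate at B3LYP-D3(BJ)/def2-SVP, with 1.2 kcal/mol either way covering eight cases out of ten; the lower member stays the lower in 344 of 382 pairs that can be ranked; a difference changes by 0.6 kcal/mol in the median, a reaction energy on its own shifts by 7.2 kcal/mol: at least twice as much; what is measured is the change of level, not the error of either level.

In this pair the difference changes by 0.1 kcal/mol, within the rule's 1.2 kcal/mol; at B3LYP/def2-SVP as at B3LYP-D3(BJ)/def2-SVP, the lower reaction energy belongs to the phenyl member.

How often such an estimate holds was counted on some computed cases of the class; for further cases it may hold less often.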